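What can be trusted from a drawing alone? The connections between atoms, and nothing beyond them, so those come first. `CC(C)(C)[C@@H:7]1[CH2:3][C:8](=O)[O:5]1` is a ring of four atoms: C7, C3, C8 and O5. C7 carries a tert-butyl group and one hydrogen and is bonded to the ring oxygen O5. C3 is a methylene group with two hydrogens and nothing else, set between C7 and C8. C8 is the carbonyl carbon, and its outer oxygen lies beside the ring. O5 closes the ring by joining C8 to C7.

Cutting two opposite bonds of such a ring leaves two fragments, and a ring of four bonds has exactly two such pairs. That is the fork. On the ketene path, `CC(C)(C)[C@@H:7]1[CH2:3][C:8](=O)[O:5]1>>CC(C)(C)[CH:7]=[O:5].O=[C:8]=[CH2:3]`, C3-C7 and O5-C8 break. O5 stays on C7 and ends in `CC(C)(C)C=O`, while C3 stays on C8 and ends in `C=C=O`. On the carbon dioxide path, `CC(C)(C)[C@@H:7]1[CH2:3][C:8](=O)[O:5]1>>CC(C)(C)[CH:7]=[CH2:3].O=[C:8]=[O:5]`, C3-C8 and C7-O5 break. C3 stays on C7 in `[CH2:3]=[CH:7]C(C)(C)C`, and O5 stays on C8 in `O=[C:8]=[O:5]`. The two paths have a good deal in common: each breaks two ring bonds, the tert-butyl group remains on C7, and the outer oxygen remains on C8. They differ in one thing, and it is a sharp difference: the pair of bonds that one path breaks is the pair that the other path keeps.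

A drawing settles which bonds must go, and it settles neither timing nor height. So the open questions have to be put plainly. How far have the breaking bonds come at each transition state? Do the two bonds of a pair change evenly? How high is each barrier? Where on the ring atoms does charge collect?

Those questions need defined terms, and here by bond order is meant the Wiberg bond order in the IAO basis, by charge the IAO charge, at B3LYP-D3(BJ)/def2-SVP. Take the ketene path and ask how much of the bond change is done at its saddle point. The two breaking bonds have made 59% of their change in bond order on average at the transition state of the loss of a ketene path. Now the same question for the carbon dioxide path. The two breaking bonds have made 59% of their change in bond order on average at the transition state of the loss of carbon dioxide path. A single mean can hide a lot. Where does each saddle point stand on its path? The transition state is central in both paths.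

Heights come next, and a height means nothing until its terms are stated: what follows is electronic energy at ωB97M-V/def2-TZVP on geometries from B3LYP-D3(BJ)/def2-SVP in the gas phase wherever nothing else is named, with each barrier counted from the reactant at its lowest located minimum. In the calculation, from the loss of a ketene path to the loss of carbon dioxide path the barrier in electronic energy above the reactant at its lowest located minimum at ωB97M-V/def2-TZVP//B3LYP-D3(BJ)/def2-SVP in the gas phase goes down by 15.7 kcal/mol, from 56.5 kcal/mol to 40.8 kcal/mol. The loss of carbon dioxide path is favoured over the loss of a ketene path, of the paths computed. A second pair of barriers is at hand, and the barrier in electronic energy above the reactant at its lowest located minimum at B3LYP-D3(BJ)/def2-SVP in the gas phase on the loss of carbon dioxide path, 36.3 kcal/mol, is lower than that on the loss of a ketene path, 52.4 kcal/mol. Turning to the products, the reaction energy in electronic energy between the separate, relaxed molecules of the two sides at ωB97M-V/def2-TZVP//B3LYP-D3(BJ)/def2-SVP in the gas phase on the loss of a ketene path, 31.7 kcal/mol, is higher than that on the loss of carbon dioxide path, -5.7 kcal/mol.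

What sets the two transition states apart? Begin with the evenness of the bond change, where the synchronicity at the transition state of the loss of a ketene path, 0.89, is larger than that at the transition state of the loss of carbon dioxide path, 0.68. A sceptic then wants to know which bond of the pair stands where, and for one path the calculation can say: C7-O5 is further along than C3-C8 at the transition state of the loss of carbon dioxide path.

The charges remain, one ring atom at a time. At the methylene carbon, the charge on C3 at the transition state of the loss of a ketene path, -0.48 e, is more negative than that at the transition state of the loss of carbon dioxide path, -0.38 e. At the ring oxygen, the charge on O5 at the transition state of the loss of a ketene path, -0.38 e, is more positive than that at the transition state of the loss of carbon dioxide path, -0.53 e. At the carbonyl carbon, the charge on C8 at the transition state of the loss of carbon dioxide path, 0.58 e, is more positive than that at the transition state of the loss of a ketene path, 0.46 e. That leaves the carbon with the tert-butyl group, where the charge on C7 at the transition state of the loss of carbon dioxide path, 0.12 e, is more negative than that at the transition state of the loss of a ketene path, 0.24 e.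

Does the charge on C7 at the transition state go along with the barrier here?

In this pair the lower barrier in electronic energy above the reactant at its lowest located minimum at ωB97M-V/def2-TZVP//B3LYP-D3(BJ)/def2-SVP in the gas phase goes with the less positive charge on C7 at the transition state.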